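Let us put the two molecules on the board and look at what sits where. `C/[N+:2]([O-:6])=[CH:3]/C1CC1` has a methyl group on N2, and the same nitrogen bears the formally negative oxygen O6. C3 bears a cyclopropyl ring and one hydrogen. N2 is the middle atom of this dipole, with C3 and O6 as its two ends. `C[C:9](C(F)F)=[CH2:5]` has a methyl group and a difluoromethyl group, both on C9, and C5 is a bare methylene end.

Each end of the dipole must bond one end of the alkene, and there are two ways to pair them. In one pairing, drawn as `C/[N+:2]([O-:6])=[CH:3]/C1CC1.C[C:9](C(F)F)=[CH2:5]>>C[N:2]1[O:6][CH2:5][C@:9](C)(C(F)F)[C@H:3]1C1CC1`, C3-C9 forms and O6-C5 forms. In the other pairing, drawn as `C/[N+:2]([O-:6])=[CH:3]/C1CC1.C[C:9](C(F)F)=[CH2:5]>>C[N:2]1[O:6][C@:9](C)(C(F)F)[CH2:5][C@@H:3]1C1CC1`, C3-C5 forms and O6-C9 forms. We call the paths that join C9 to C3 the substituted carbon at carbon paths, and the paths that join C9 to O6 the substituted carbon at oxygen paths. Each pairing comes in two shapes, exo and endo, named by the methyl group on the alkene, which gives four paths from the same two molecules. In all four, C3-N2 drops to a single bond and C9-C5 drops to a single bond, and the product holds a five-membered ring.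

What would one look for from the drawings alone? The forecaster reasoned that bonding C3 to C9 would build two adjacent substituted centres. It reasoned that sending O6 to C9 would leave C3 to bond C5, the most accessible end of the alkene. The forecaster thought that a carbon-oxygen bond would tolerate the substituted centre better. The forecaster expected that both oxygen paths would lie below both carbon paths. The forecaster reasoned that the saturated groups would offer no stabilizing overlap in the endo shape. It expected that exo would lie below endo in each pair.

What follows is electronic energy at ωB97M-V/def2-TZVP on geometries from B3LYP-D3(BJ)/def2-SVP in the gas phase, with each barrier counted from the separated molecules, wherever nothing else is named. As for the four barriers, the blind forecast that the barriers would rise in the order the exo substituted carbon at oxygen path, the endo substituted carbon at oxygen path, the exo substituted carbon at carbon path and the endo substituted carbon at carbon path holds as far as the calculation tells them apart: in rising order of the barrier in electronic energy above the separated molecules at ωB97M-V/def2-TZVP//B3LYP-D3(BJ)/def2-SVP in the gas phase: the exo substituted carbon at oxygen path, 11.4 kcal/mol; the endo substituted carbon at oxygen path, 12.5 kcal/mol; the exo substituted carbon at carbon path, 15.9 kcal/mol, and the endo substituted carbon at carbon path, 16.5 kcal/mol, about the same.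

Now we go to each transition state in turn. The bond orders are of Wiberg's kind, in the IAO basis and the charges are IAO charges, at B3LYP-D3(BJ)/def2-SVP. We begin with the paths that join C9 to C3. Here the two forming bonds have made 41% of their change in bond order on average at the transition state of the exo substituted carbon at carbon path, and we note a synchronicity of 0.93 at the transition state of the exo substituted carbon at carbon path. The transition state of the exo substituted carbon at carbon path is central. The endo partner comes next: the two forming bonds have made 42% of their change in bond order on average at the transition state of the endo substituted carbon at carbon path, with a synchronicity of 0.96 at the transition state of the endo substituted carbon at carbon path. At the transition state of the endo substituted carbon at carbon path, O6-C5 and C3-C9 are about equally far along, and the transition state of the endo substituted carbon at carbon path is central.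

Now the paths that join C9 to O6. Taking the endo shape, the two forming bonds have made 39% of their change in bond order on average at the transition state of the endo substituted carbon at oxygen path, with a synchronicity of 0.91 at the transition state of the endo substituted carbon at oxygen path. The transition state of the endo substituted carbon at oxygen path is early. In the exo shape, the two forming bonds have made 39% of their change in bond order on average at the transition state of the exo substituted carbon at oxygen path, with a synchronicity of 0.88 at the transition state of the exo substituted carbon at oxygen path. The transition state of the exo substituted carbon at oxygen path is early.

Between the two shapes that join C9 to O6, the exo substituted carbon at oxygen path is favoured over the endo substituted carbon at oxygen path, of the paths computed. The barrier in electronic energy above the separated molecules at ωB97M-V/def2-TZVP//B3LYP-D3(BJ)/def2-SVP in the gas phase of the endo substituted carbon at oxygen path lies 1.1 kcal/mol above that of the exo substituted carbon at oxygen path. The series as a whole spans a range of 5.1 kcal/mol between the lowest and the highest value of the barrier in electronic energy above the separated molecules at ωB97M-V/def2-TZVP//B3LYP-D3(BJ)/def2-SVP in the gas phase in the series. Alongside these stand a 5.0 kcal/mol barrier in electronic energy above the separated molecules at B3LYP-D3(BJ)/def2-SVP in the gas phase on the exo substituted carbon at oxygen path and a 6.1 kcal/mol barrier in electronic energy above the separated molecules at B3LYP-D3(BJ)/def2-SVP in the gas phase on the endo substituted carbon at oxygen path.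

The alkene ends carry charge too, and we read C5 with a charge of -0.32 e at the transition state of the exo substituted carbon at oxygen path and C9 with a charge of 0.04 e. For the exo carbon counterpart we read C9 with a charge of -0.09 e at the transition state of the exo substituted carbon at carbon path and C5 with a charge of -0.20 e. Next we turn to the oxygen of the dipole: in rising order of the charge on O6 at the transition state: the exo substituted carbon at oxygen path, -0.46 e, and the endo substituted carbon at oxygen path, -0.45 e, about the same; the endo substituted carbon at carbon path, -0.42 e, and the exo substituted carbon at carbon path, -0.41 e, about the same. Does the charge on O6 at the transition state go along with the barrier here? Among the four paths, in every pair that differs in both, the lower barrier in electronic energy above the separated molecules at ωB97M-V/def2-TZVP//B3LYP-D3(BJ)/def2-SVP in the gas phase goes with the more negative charge on O6 at the transition state; in one further pair the barrier differs though that charge does not. Now the reaction energies. In rising order of the reaction energy in electronic energy between the separate, relaxed molecules of the two sides at ωB97M-V/def2-TZVP//B3LYP-D3(BJ)/def2-SVP in the gas phase: the endo substituted carbon at oxygen path, -37.5 kcal/mol, and the exo substituted carbon at oxygen path, -36.9 kcal/mol, about the same; the exo substituted carbon at carbon path, -34.0 kcal/mol; the endo substituted carbon at carbon path, -31.3 kcal/mol. Does the reaction energy go along with the barrier here? Among the four paths, in every pair that differs in both, the lower barrier in electronic energy above the separated molecules at ωB97M-V/def2-TZVP//B3LYP-D3(BJ)/def2-SVP in the gas phase goes with the lower reaction energy between the separate, relaxed molecules of the two sides; in one further pair the barrier differs though the reaction energy does not.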